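Question: for the ring-forming addition of `C=CC=C` to `C=C(CO)C(=O)OC`, how high is the barrier at each level of theory applied to the saddle point?

Answer. Start from the structures as drawn. The diene `[CH2:7]=[CH:9][CH:5]=[CH2:1]` carries only hydrogens; its two ends, C1 and C7, are methylene carbons, and C5 and C9 lie between them. In the second molecule, `COC(=O)[C:3](CO)=[CH2:6]`, the double bond C6-C3 joins an unsubstituted methylene carbon, C6, to a carbon, C3, that bears both a methyl ester group and a hydroxymethyl group. Two bonds form: C7-C6 is a new bond between two methylene carbons, and C1-C3 is a new bond to the carbon with the two groups. In the same step C7-C9, C5-C1 and C6-C3 each drop to a single bond, while C9-C5 rises to a double bond. The product `COC(=O)[C@:3]1(CO)[CH2:1][CH:5]=[CH:9][CH2:7][CH2:6]1` is a cyclohexene in which C3 has four carbon neighbours.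

At the saddle point the reacting atoms form a ring of six atoms, the diene is s-cis, and the approach is exo. The geometries were optimised at B3LYP-D3(BJ)/def2-SVP in the gas phase; the other levels are single points on them.

How high is the barrier, and what does the step release? As a convention, barriers are counted from the separated molecules; unless something else is named they are given in electronic energy, in the gas phase, at B3LYP-D3(BJ)/def2-SVP. The geometry's own level yields a barrier of 10.2 kcal/mol in electronic energy above the separated molecules at B3LYP-D3(BJ)/def2-SVP in the gas phase. Alongside it stands a -46.9 kcal/mol reaction energy in electronic energy between the separate, relaxed molecules of the two sides at B3LYP-D3(BJ)/def2-SVP in the gas phase.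

What does the second basis set give? The single points return a barrier of 10.3 kcal/mol in electronic energy above the separated molecules at B3LYP-D3(BJ)/6-31G(d)//B3LYP-D3(BJ)/def2-SVP in the gas phase. In terms of the shift, set against B3LYP-D3(BJ)/def2-SVP, B3LYP-D3(BJ)/6-31G(d)//B3LYP-D3(BJ)/def2-SVP moves the barrier, counted from the separated molecules, by 0.1 kcal/mol, which counts as about the same, both in electronic energy in the gas phase. The two sides are separated by a -46.2 kcal/mol reaction energy in electronic energy between the separate, relaxed molecules of the two sides at B3LYP-D3(BJ)/6-31G(d)//B3LYP-D3(BJ)/def2-SVP in the gas phase.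

And the third level? Here the calculation finds a barrier of 19.0 kcal/mol in electronic energy above the separated molecules at ωB97X-D/def2-TZVP//B3LYP-D3(BJ)/def2-SVP in the gas phase. With it comes a -46.3 kcal/mol reaction energy in electronic energy between the separate, relaxed molecules of the two sides at ωB97X-D/def2-TZVP//B3LYP-D3(BJ)/def2-SVP in the gas phase. As for the shift, set against B3LYP-D3(BJ)/def2-SVP, ωB97X-D/def2-TZVP//B3LYP-D3(BJ)/def2-SVP raises the barrier, counted from the separated molecules, by 8.8 kcal/mol, both in electronic energy in the gas phase.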